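How far along its path does the saddle point lie in the step `C[C:1](C)=[S+:7][O-:6].COC(=O)[C:3](OC(C)=O)=[CH2:8]>>COC(=O)[C@:3]1(OC(C)=O)[C:1](C)(C)[S:7][O:6][CH2:8]1`, and does this step go with its class?

Take the bonds that have to be made and broken, one at a time. Two bonds form: C1-C3 and O6-C8. C1-S7 drops to a single bond, and C3-C8 drops to a single bond. S7-O6 is drawn as a single bond on both sides of the arrow. As drawn, no bond breaks outright, and no atom is lost from either molecule.

Now look at the two molecules that carry these bonds. The first is `CC(C)=[S+][O-]`, and the second is `C=C(OC(C)=O)C(=O)OC`. The product is `COC(=O)[C@@]1(OC(C)=O)COSC1(C)C`.

As drawn, from left to right, this step is a 1,3-dipolar cycloaddition of a sulfine (a thiocarbonyl oxide) to an alkene.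

Let us walk round the reacting atoms, beginning with the sulfine. C1 carries two methyl groups and is joined by a double bond to S7. S7 carries the formal positive charge and is joined to O6, which carries the formal negative charge. These three atoms, C1, S7 and O6, form the chain that adds to the alkene, with C1 and O6 as its two ends.

In the alkene, C3 and C8 are the two ends of the double bond, and they are quite different as drawn. C3 carries a methyl ester group, attached through its carbonyl carbon, and an acetoxy group, attached through its oxygen. C8 is a methylene end with two hydrogens and no other group.

Follow the new connections and the product comes into view. C1 joins C3, and O6 joins C8, which closes a ring of five atoms in the order C3, C1, S7, O6, C8. In that ring C3 has four different neighbours: C1, C8, the ester carbon and the acetoxy oxygen. The product is drawn with one defined configuration there. C1 keeps its two methyl groups and now has four single bonds. The formal charges on S7 and O6 are gone. At the saddle point the reacting atoms form a ring of five atoms, and the shape of this transition state is exo, with the carbonyl group of the methyl ester s-trans to the reacting C3-C8 double bond.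

Counted from the complex of the two partners, the energies are electronic, at B3LYP-D3(BJ)/def2-SVP in the gas phase; how far a bond has come is measured by the share made of its change in Wiberg bond order from end to end of the path. The barrier comes to 17.9 kcal/mol, the reaction energy to -26.9 kcal/mol. At the saddle point C1-C3 measures 2.42 Å (bond order 0.28) and O6-C8 measures 1.92 Å (bond order 0.47). There the two forming bonds have come 39% of their way on the mean; in its class, 299 steps computed alike, the median is 37% and eight of ten lie between 33% and 39%: this step lies at the upper edge of that span, within a point of its end. Up to a reaction energy of -30.6 kcal/mol, their median, these steps make up the more downhill half, with saddle points at a median of 36%; the other half at 38%: in this class the bonds have come less far at the saddle points of the more downhill steps; this step is of the less downhill half. Three classes computed alike, in the order of their median reaction energies, each with that median and with the median of how far the bonds have come at its saddle points: 165 steps of the kind a Curtius rearrangement: -47.7 kcal/mol, 35%; this step's own class, 299 steps: -30.6 kcal/mol, 37%; 74 steps of the kind a loss of dinitrogen from a 2,5-disubstituted tetrazole to a nitrile imine: +20.4 kcal/mol, 68%. In this step's class the bonds have come within 4 points of the class's median in eight of ten or more of the steps: so much to allow for on a next step of the class; less far the more downhill that next step is. Oxidised sulfur needs a larger basis than def2-SVP. With the geometries unchanged, a better level, ωB97M-V/def2-TZVP, gives this step a barrier of 26.1 kcal/mol and a reaction energy of -24.1 kcal/mol. At ωB97M-V/def2-TZVP the median reaction energy for this step's class would be about -27 kcal/mol in place of -30.6 kcal/mol. At ωB97M-V/def2-TZVP the median reaction energy for the Curtius rearrangement would be about -56 kcal/mol in place of -47.7 kcal/mol.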